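The forecaster had the drawn structures of this step and the list of bonds that change, and it had no number from any calculation. The step as drawn is `Fc1ccccc1/[CH:1]=[CH:5]/[CH2:8][S:2][C:3]#[N:7]>>Fc1ccccc1[C@@H:1]([N:7]=[C:3]=[S:2])[CH:5]=[CH2:8]`. The step drawn here, read from left to right, is a [3,3]-sigmatropic rearrangement of an allylic cyanate or thiocyanate to an isocyanate or isothiocyanate.

Reading the drawing, C1 carries the fluorinated aryl ring and is doubly bonded to C5. C8 is the methylene end, bonded to S2, and S2 carries the cyano group, made up of C3 and N7. N7-C1 forms and S2-C8 breaks. C1-C5 drops to a single bond and C8-C5 rises to a double bond. C3-S2 rises to a double bond, while N7-C3 goes from triple to double. The reacting atoms C1, C5, C8, S2, C3 and N7 form a ring of six atoms at the transition state.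

The forecaster reasoned that the alkene would start out conjugated with the fluorinated ring and that C1 would give up this conjugation on turning tetrahedral. That loss should raise the barrier, and the ortho fluorine should nudge it up a little further. The forecaster expected the forming bond to be fairly long because a nitrile nitrogen should be a weak nucleophile toward an alkene carbon. It thought the breaking bond should be stretched well beyond its normal length because sulfur would make that bond soft. The forecaster pictured a roughly synchronous transition state sitting about midway between reactant and product.

Now to the calculation, where barriers are counted from the minimum at the reactant end of the path; unless something else is named they are given in electronic energy, in the gas phase, at ωB97M-V/def2-TZVP//B3LYP-D3(BJ)/def2-SVP. Overall the step comes with a reaction energy in electronic energy between the minima at the two ends of the path at ωB97M-V/def2-TZVP//B3LYP-D3(BJ)/def2-SVP in the gas phase that comes to -0.7 kcal/mol. One check concerns the medium: going from the gas phase to the SMD (solvation model based on density) continuum model of acetonitrile at B3LYP-D3(BJ)/def2-SVP, in electronic energy, lowers the barrier, counted from the reactant at its lowest located minimum, by 1.2 kcal/mol. Going from the gas phase to the SMD (solvation model based on density) continuum model of toluene at B3LYP-D3(BJ)/def2-SVP, in electronic energy, moves the barrier, counted from the reactant at its lowest located minimum, by 0.7 kcal/mol, which counts as about the same. Now the height of the climb: the barrier in electronic energy above the minimum at the reactant end of the path in the gas phase, always with the saddle point and the minima on both sides as optimised at B3LYP-D3(BJ)/def2-SVP, comes to 17.7 kcal/mol at B3LYP-D3(BJ)/def2-SVP, 22.4 kcal/mol at PBE0-D3(BJ)/def2-TZVP, 25.1 kcal/mol at ωB97X-D/def2-SVP, 26.3 kcal/mol at ωB97X-D/def2-TZVP and 26.2 kcal/mol at ωB97M-V/def2-TZVP. The blind forecast of 27.0 kcal/mol for the barrier in electronic energy above the minimum at the reactant end of the path at ωB97M-V/def2-TZVP//B3LYP-D3(BJ)/def2-SVP in the gas phase was 0.8 kcal/mol too high, which counts as a hit.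

Next comes the geometry of the saddle point. The new bond settles at an N7-C1 distance of 1.43 Å at the product end of the path, and the saddle point has an N7-C1 distance of 2.12 Å at the transition state. The forecast of 2.20 Å for N7-C1 was 0.08 Å too long, which counts as a hit. The breaking bond starts from an S2-C8 distance of 1.88 Å at the reactant end of the path and stands at an S2-C8 distance of 2.83 Å at the transition state. The forecast of 2.45 Å for S2-C8 was 0.38 Å too short.

To follow the bonds along the way, one convention is needed: the bond orders are of Wiberg's kind, in the IAO basis and the charges are IAO charges, at B3LYP-D3(BJ)/def2-SVP. The two bonds drawn as forming and breaking show N7-C1 with a bond order of 0.32 at the transition state and S2-C8 with a bond order of 0.20. Around the rest of the ring the saddle point has C3-S2 with a bond order of 1.57 and N7-C3 with a bond order of 2.35. On the allyl side it has C8-C5 with a bond order of 1.67 and C5-C1 with a bond order of 1.29. The sulfur atom goes from 0.22 e on S2 at the reactant end of the path to -0.04 e on S2 at the transition state. The nitrogen atom goes from -0.23 e on N7 at the reactant end of the path to -0.33 e on N7 at the transition state.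

The path runs in one stage, and along the path S2-C8 changes before N7-C1. N7-C1 has covered 32% of the way to its product bond order at the transition state, and S2-C8 has covered 79% of the way to its product bond order. The transition state is thus less synchronous than the forecaster pictured. The two forming and breaking bonds have made 55% of their change in bond order on average. As to where the saddle point sits on the way, the blind forecast that the transition state would be central holds: the saddle point is central.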